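`C/[C:7](=[N:9]/[N:2](N)N)[C:5](=O)O`

Start by reading the drawing. C7 is the imine carbon: it carries a methyl group and the carboxyl carbon C5, and it is double-bonded to N9. N9 has one other neighbour, N2, and N2 carries two amino groups. C5 keeps its carbonyl oxygen and its hydroxyl group on both sides of the arrow, and the methyl group stays on C7. No formal charge is drawn anywhere. The reaction as drawn: `C/[C:7](=[N:9]/[N:2](N)N)[C:5](=O)O>>C[C:7]#[N:9].N[N:2](N)[C:5](=O)O`.

Two molecules come out: `C[C:7]#[N:9]`, the nitrile with C7 and N9 as its cyano group, and `N[N:2](N)[C:5](=O)O`, where C5 is bonded to N2. Comparing the two sides, N2-C5 forms, C5-C7 breaks and N2-N9 breaks. C7-N9 is drawn double on the left and triple on the right. So one bond forms, two break and one goes up in order. C5, C7, N9 and N2 are the four atoms of the ring that the reacting atoms form at the transition state.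

From these structures alone, what would happen? The forecaster reasoned that N2 should be a competent nucleophile toward C5, given its lone pair and its two amino groups. It expected the carbonyl group to absorb that attack as C5 pyramidalized. N9 would have a lone pair to push into C7 once C7 began to lose its carbon substituent. The forecaster thought that the contact between N2 and C5 should come first. The C5-C7 bond would then stretch and break as that contact tightened, with the electrons left on C7 flowing toward N9. The N2-N9 bond would go after that, once C7 and N9 had nearly reached triple-bond character. The forecaster concluded that C5-C7 should change before N2-N9. The same sequence should give a path in two stages: attack and carbon-carbon cleavage would come in the one, nitrogen-nitrogen scission and nitrile formation in the other. It expected a late transition state because the heavy rearrangement of bonds would come only after the contact was in place. The forecaster expected the four-centre arrangement to push the barrier up. It reasoned that the driving force toward the nitrile and the nucleophile at N2 would keep the barrier below that of a bare four-centre shift.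

Two conventions for these notes. Energies are given in electronic energy at B3LYP-D3(BJ)/def2-SVP in the gas phase, unless something else is named, and a barrier is counted from the minimum at the reactant end of the path. By bond order is meant the Wiberg bond order in the IAO basis, by charge the IAO charge.

Follow three bonds through the stretch: N2-C5, C5-C7 and N2-N9. What do they look like at the middle of it? At 50% of the stretch of the path in which the bonds change the electronic energy at B3LYP-D3(BJ)/def2-SVP in the gas phase is 36.2 kcal/mol above the minimum at the reactant end of the path, with N2-C5 at 1.88 Å (bond order 0.36), C5-C7 at 1.52 Å (0.89), N2-N9 at 1.63 Å (0.84).

Next stop is the top of the climb. Where does the transition state lie? The transition state comes at 79% of the stretch of the path in which the bonds change. What do the same three bonds look like there? At 79% of the stretch of the path in which the bonds change the electronic energy at B3LYP-D3(BJ)/def2-SVP in the gas phase is 55.4 kcal/mol above the minimum at the reactant end of the path, with N2-C5 at 1.66 Å (bond order 0.68), C5-C7 at 1.73 Å (0.58), N2-N9 at 2.10 Å (0.38).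

On to the barrier itself. The transition state carries a barrier in electronic energy above the minimum at the reactant end of the path at B3LYP-D3(BJ)/def2-SVP in the gas phase that comes to 55.4 kcal/mol. Beside it stands a barrier in electronic energy above the minimum at the reactant end of the path at ωB97M-V/def2-TZVP//B3LYP-D3(BJ)/def2-SVP in the gas phase that comes to 59.7 kcal/mol. The blind forecast of 38.0 kcal/mol for the barrier in electronic energy above the minimum at the reactant end of the path at B3LYP-D3(BJ)/def2-SVP in the gas phase came out 17.4 kcal/mol too low.

Position of the saddle point: the blind forecast that the transition state would be late does not hold: judged by how far the bond changes have come, the transition state is central. Now the three bonds against each other: N2-C5 and N2-N9 are about equally far along at the transition state, and N2-N9 is further along than C5-C7 at the transition state. As for the sequence of the two breaking bonds, the blind forecast that C5-C7 would change before N2-N9 along the path has the numbers leaning against it: they put N2-N9 ahead, though not by enough on every measure for a firm call. The forecast that the path would run in two stages does not hold: the path runs in one stage.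

One more look, at the far edge of the stretch. How do N2-C5, C5-C7 and N2-N9 stand there? At 98% of the stretch of the path in which the bonds change the electronic energy at B3LYP-D3(BJ)/def2-SVP in the gas phase is 18.6 kcal/mol above the minimum at the reactant end of the path, with N2-C5 at 1.48 Å (bond order 0.97), C5-C7 at 2.23 Å (0.05), N2-N9 at 2.27 Å (0.02).

The point at 98% of that stretch is not the path's end: its energy stands 46.0 kcal/mol above the minimum at the product end of the path. Overall the step shows a reaction energy in electronic energy between the minima at the two ends of the path at B3LYP-D3(BJ)/def2-SVP in the gas phase that comes to -27.4 kcal/mol.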